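`C1[C@@H]2[C@H]1[N:4]=[CH:6]O[CH2:1]2>>C1[C@@H]2[C@H]1[NH:4][CH:6]=[O+][CH-:1]2` is the first reaction and `C[c:11]1[nH][c:2](N)[n:9][c:12]1O>>C[C:11]12N[C:2]1(N)[N:9]=[C:12]2O` is the second reaction. Do two barriers such as these keep their order and their distance from each other on the way from electronic energy to free energy?

The reactant of the first reaction is `C1[C@@H]2[C@H]1[N:4]=[CH:6]O[CH2:1]2`. It is a bicyclic molecule of carbon, nitrogen, oxygen and hydrogen: a six-membered ring holds one nitrogen and one oxygen, and it shares one edge with a cyclopropane. Within the heterocycle N4 is doubly bonded to C6. C6 carries one hydrogen and is singly bonded to the ring oxygen, and that oxygen is bonded on its other side to the methylene carbon C1. N4 and C1 are each attached to one of the two carbons of the shared edge. H1 is one of the two hydrogens on C1. In the step drawn, C1-H1 breaks and N4-H1 forms: the hydrogen leaves the carbon next to oxygen and arrives at the nitrogen of the same ring. C6-N4 drops to a single bond. The product, `C1[C@@H]2[C@H]1[NH:4][CH:6]=[O+][CH-:1]2`, is drawn with a double bond from C6 to the ring oxygen, a positive formal charge on that oxygen and a negative formal charge on C1, which keeps one hydrogen. New at the end are the bond of nitrogen to hydrogen and the pair of opposite formal charges. The ring skeleton and the cyclopropane are drawn unchanged.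

The reactant of the second reaction is `C[c:11]1[nH][c:2](N)[n:9][c:12]1O`. It is a single five-membered ring with two nitrogens and three carbons, and every ring carbon bears a substituent. C11 bears a methyl group, C2 an amino group and C12 a hydroxyl group. The nitrogen that carries a hydrogen lies between C11 and C2, and N9 lies between C2 and C12. C2-C11 forms, a bond between the two ring carbons that both neighbour the hydrogen-bearing nitrogen. C12-C11 drops to a single bond, C2-N9 drops to a single bond, and C12-N9 rises to a double bond. The product is `C[C:11]12N[C:2]1(N)[N:9]=[C:12]2O`. The new bond divides the former ring into a three-membered ring and a four-membered ring that share one edge. C11 and C2 each have four single bonds in the product, and the one double bond left in the skeleton joins N9 and C12. No formal charge is drawn on either side, and the methyl, amino and hydroxyl groups and all bonds to hydrogen stay where they were.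

Read off the drawings, the two reactions share several features. Each is an isomerisation: no atom is gained or given up. Each reactant has a ring nitrogen doubly bonded to carbon, and in each that double bond is drawn single in the product. Each product is bicyclic and contains a three-membered ring. They part in other respects. The first reaction moves an atom and leaves the count of rings untouched, while the second reaction adds a ring bond between carbons. The first product carries formal charges and the second none. The substituents, the ring sizes and the number of nitrogens differ too. On the point of hydrogen, in the first reaction a hydrogen is among the atoms whose bonds form or break, in the second reaction none is; both start from one molecule and end as one.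

Each barrier is counted from the minimum at the reactant end of the path; all stand at ωB97M-V/def2-TZVP on geometries from B3LYP-D3(BJ)/def2-SVP in the gas phase. Temperature 298.15 K; zero-point and thermal terms from the frequencies at B3LYP-D3(BJ)/def2-SVP. From electronic energy to free energy, the first reaction's barrier in kcal/mol reads 74.9, 71.5 (zero-point energy added), 71.2 (enthalpy), 72.0 (free energy, harmonic, 1 atm), 72.0 (free energy, low modes after Grimme, 1 M). The barrier of the second reaction, kind by kind, in kcal/mol: 79.3 (electronic energy), 77.5 (with zero-point energy), 77.1 (enthalpy), 77.6 (free energy, harmonic, 1 atm), 77.8 (free energy, low modes after Grimme, 1 M).

What does zero-point energy do to each barrier? In the calculation, zero-point energy shifts the first reaction's barrier by -3.4 kcal/mol and the second reaction's by -1.8 kcal/mol; 1.6 kcal/mol lies between the two steps, and the lower one is the first reaction's. And the thermal step that comes behind the enthalpy? From enthalpy to free energy (harmonic, 1 atm) the first reaction's barrier shifts by +0.8 kcal/mol and the second's by +0.5 kcal/mol: the two steps are about the same. How do the two zero-point steps stand among other computed reactions of their kinds? -3.4 kcal/mol is the first reaction's zero-point step; the 2,900 computed reactions from one molecule with a hydrogen among the atoms whose bonds form or break have a median of -3.7 kcal/mol, with the first tenth at -5.5 kcal/mol and the last at -2.6 kcal/mol: it lies between the two tenths. Among the 4,051 computed reactions from one molecule with no hydrogen among the atoms whose bonds form or break the zero-point step has a median of -1.8 kcal/mol and its first and last tenth at -3.3 kcal/mol and -0.8 kcal/mol: the second reaction's, -1.8 kcal/mol, lies between these two tenths. What does the change of standard state do to the two barriers? Moving the standard state from 1 atm to 1 M leaves both free-energy barriers as they are: in each reaction one species goes in and one saddle point comes out. The opening question can now be taken up: in electronic energy the second reaction's barrier is the higher by 4.4 kcal/mol, in free energy (low modes after Grimme, 1 M) by 5.8 kcal/mol: the gap has grown by 1.4 kcal/mol. Is this order of the two zero-point steps common among such pairs? As in 81 of 100 pairs of this kind, the reaction with a hydrogen among the atoms whose bonds form or break has the lower zero-point step.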